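`[H]/N=C/[c:6]1o[n:3][c:1](N)[cH:8]1`

One new bond, C6-N3, has to be made, and no bond of the drawn reactant has to be cut. The reactant `[H]/N=C/[c:6]1o[n:3][c:1](N)[cH:8]1` is a five-membered ring that holds an oxygen atom and N3 side by side. C6 is bonded to that oxygen atom and bears the imine side chain. C1 is bonded to N3 and bears the amino group. C8 carries a hydrogen atom and stands between C6 and C1. In the ring, C6 and N3 are both joined to the oxygen atom and have no bond to each other. The product `[H]/N=C/[C:6]12O[N:3]1[C:1](N)=[CH:8]2` has this bond. C6, N3 and the oxygen atom are then all joined to one another, so a three-membered ring appears in the drawn product, and it shares one edge with a four-membered ring made of C6, N3, C1 and C8. The drawn double bonds move as well. C6-C8 drops to a single bond. C1-C8 rises to a double bond. C1-N3 drops to a single bond. The imine side chain and the amino group are drawn alike on both sides of the equation.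

The structures leave several things open. How many stages does the path have? Where on it does the transition state lie? How long is the distance between C6 and N3 at the points along the way, and how high does the energy stand there? How high is the barrier?

On the form of the path, the path has a single stage. Two conventions are needed to follow it. The first concerns the bonding measures: the charges are IAO charges and the bond orders are of Wiberg's kind, in the IAO basis. The second concerns the energies: unless something else is named, an energy here is an electronic energy at B3LYP-D3(BJ)/def2-SVP in the gas phase, and a barrier is counted from the minimum at the reactant end of the path.

The place to look at in the molecule is the gap between C6 and N3, across from the ring oxygen atom. Near the start of the stretch the atoms stand as follows: 2% into the stretch of the path in which the bonds change, the electronic energy at B3LYP-D3(BJ)/def2-SVP in the gas phase stands at 90.2 kcal/mol above the minimum at the reactant end of the path; C6-N3 is 1.94 Å long (bond order 0.19).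

The next thing to ask is where the top of the path comes. According to the calculation, the transition state comes at 20% of the stretch of the path in which the bonds change, and judged by how far the bond changes have come, the transition state is early. A related mark is the progress of the new bond itself: C6-N3 is half changed at 30% of the stretch of the path in which the bonds change.

Past these marks the same pair of atoms is again the thing to watch, now on the product side of the top. The computed path shows that 54% into the stretch of the path in which the bonds change, the electronic energy at B3LYP-D3(BJ)/def2-SVP in the gas phase stands at 87.8 kcal/mol above the minimum at the reactant end of the path; C6-N3 is 1.73 Å long (bond order 0.70).

What remains is the height of the top itself. The path has a barrier in electronic energy above the minimum at the reactant end of the path at B3LYP-D3(BJ)/def2-SVP in the gas phase that comes to 93.0 kcal/mol. Energies taken on the same geometries with the second method yield a barrier in electronic energy above the minimum at the reactant end of the path at ωB97M-V/def2-TZVP//B3LYP-D3(BJ)/def2-SVP in the gas phase that comes to 89.7 kcal/mol.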